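Start at the reactant end of the path, taking nothing on trust, with every bond of the ring as drawn. The reaction to test is `COC(=O)[C:3]1=[C:2](C(F)F)[N:4](C)[C:8](=[O:5])[C:6]1=[O:9]>>COC(=O)[C:3](/[C:2](C(F)F)=[N:4]/C)=[C:6]=[O:9].[C-:8]#[O+:5]`. As drawn, from left to right, this step is a loss of carbon monoxide from a pyrrole-2,3-dione to an imidoylketene.

Read the left side atom by atom. The reactant contains a five-membered ring. N4 carries a methyl group and is bonded to C2 and C8. C2 carries the difluoromethyl group and stands double-bonded to C3. C3 carries the ester group and is bonded to C6. C6 bears O9 as a carbonyl oxygen, C8 bears O5 in the same way, and C6 and C8 are bonded to each other.

Now the right side. Two bonds are drawn to break, N4-C8 and C8-C6, and C8 is the atom they share. That atom leaves with O5 as carbon monoxide, and the ring is gone. What remains is an open chain. N4-C2 rises to a double bond, C3-C2 drops to a single bond and C6-C3 rises to a double bond, which gives the ketene unit of C3, C6 and O9; in the carbon monoxide, C8-O5 rises to a triple bond.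

All of this is a drawing so far, and the calculation has to supply the lengths and the energies. For what comes, the level is B3LYP-D3(BJ)/def2-SVP in the gas phase and the energies are given in electronic energy, unless something else is named; a barrier is counted from the minimum at the reactant end of the path. For the bonds, the bond orders are of Wiberg's kind, in the IAO basis. The path has a single stage.

Begin with C8, the atom that has to leave. How firmly is it bound to N4 and C6 here? The point at 2% of the stretch of the path in which the bonds change has an electronic energy at B3LYP-D3(BJ)/def2-SVP in the gas phase of 11.0 kcal/mol above the minimum at the reactant end of the path, with 1.43 Å for N4-C8 (bond order 1.04), 1.69 Å for C8-C6 (0.79).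

The next test is the height of the climb. How high does the path go? The calculation gives a 46.5 kcal/mol barrier in electronic energy above the minimum at the reactant end of the path at B3LYP-D3(BJ)/def2-SVP in the gas phase, and beside it stands a 43.4 kcal/mol barrier in electronic energy above the minimum at the reactant end of the path at ωB97M-V/def2-TZVP//B3LYP-D3(BJ)/def2-SVP in the gas phase.

A height alone says nothing about the atoms, so the bonds come up for inspection again. How far have the bond changes come at the transition state? Judged by how far the bond changes have come at the transition state, 74% on average (under 40% early, over 60% late), the transition state is late; the per cent of the stretch says where it lies on the way, which is another measure.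

Where does the transition state lie on the stretch, and what do N4-C8 and C8-C6 show there? The transition state comes at 58% of the stretch of the path in which the bonds change. The point at 58% of the stretch of the path in which the bonds change has an electronic energy at B3LYP-D3(BJ)/def2-SVP in the gas phase of 46.5 kcal/mol above the minimum at the reactant end of the path, with 2.12 Å for N4-C8 (bond order 0.28), 2.26 Å for C8-C6 (0.24).

The point at 58% of that stretch is not the path's end: its energy stands 10.5 kcal/mol above the minimum at the product end of the path. The step carries a 36.0 kcal/mol reaction energy in electronic energy between the minima at the two ends of the path at B3LYP-D3(BJ)/def2-SVP in the gas phase. This step's reaction energy is better taken from ωB97M-V/def2-TZVP, which on the same geometries gives +27.0 kcal/mol.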